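`CO[C:5]1=[C:1](O[Si](C)(C)C)[CH2:2][C:6](=O)[O:4][CH2:7]1>>CO[C:5]([C:1](O[Si](C)(C)C)=[CH2:2])=[CH2:7].O=[C:6]=[O:4]`

`CCC[C:1]1=[C:5](OC)[CH2:7][O:4][C:6](=O)[CH2:2]1>>CCC[C:1]([C:5](OC)=[CH2:7])=[CH2:2].O=[C:6]=[O:4]`

The two reactions drawn here belong to one class: read from left to right, each is a retro-hetero-Diels-Alder loss of carbon dioxide from a 3,6-dihydro-2-pyranone to a diene.

In the trimethylsiloxy member and the propyl member alike, the reactant is a six-membered ring of five carbon atoms and one oxygen atom. Going round the ring from the oxygen O4, C6 is the carbonyl carbon of the ester group, C2 is a methylene, C1 and C5 are the two ends of the ring double bond, and C7 is a methylene joined to O4. C5 carries a methoxy group in both members. Two bonds break, C2-C6 and C7-O4, and no bond forms between atoms that were apart. C1-C5 drops to a single bond. C2-C1 rises to a double bond, and C5-C7 rises to a double bond. O4-C6 rises to a double bond as well. The one group that is changed stands on C1: in the trimethylsiloxy member it is a trimethylsiloxy group, bound through its oxygen, and in the propyl member a propyl group, bound through a methylene carbon. C1 is an end of neither breaking bond; it stands next to C2, which loses its bond to C6. The products are carbon dioxide, built from C6, O4 and the carbonyl oxygen, and an open-chain diene running C2, C1, C5, C7, with methylene ends at C2 and C7. The diene carries the methoxy group on C5 and the changed group on C1.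

The energies at both levels rest on the geometries optimised at B3LYP-D3(BJ)/def2-SVP; the two barriers have the same kind of zero: the reactant at its lowest located minimum; every barrier below is an electronic energy in the gas phase; gaps of 1.0 kcal/mol or less are left uncalled.

For the trimethylsiloxy member the barrier at B3LYP-D3(BJ)/def2-SVP is 30.8 kcal/mol, for the propyl member it is 36.3 kcal/mol; the trimethylsiloxy member's is the lower by 5.5 kcal/mol.

At B3LYP-D3(BJ)/def2-TZVP the barrier is 29.0 kcal/mol for the trimethylsiloxy member and 33.6 kcal/mol for the propyl member: the trimethylsiloxy member has the lower barrier, by 4.6 kcal/mol.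

Going from B3LYP-D3(BJ)/def2-SVP to B3LYP-D3(BJ)/def2-TZVP, the barrier of the trimethylsiloxy member moves by -1.8 kcal/mol, that of the propyl member by -2.7 kcal/mol; the propyl member's barrier less the trimethylsiloxy member's makes a gap of +5.5 kcal/mol before the change and of +4.6 kcal/mol after, a move of 0.9 kcal/mol.

Taking the counted pairs of the class together, 387 pairs of 306 reactions, a single barrier moves by a median of 3.0 kcal/mol, the gap of a pair by a median of 0.4 kcal/mol, signs left aside; eight of ten gaps stay within 0.8 kcal/mol; of the 267 pairs whose gap is called at B3LYP-D3(BJ)/def2-SVP, the order at B3LYP-D3(BJ)/def2-TZVP is the same in 244, the reverse in none and too close to call in 23; this pair is one of those counted.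

When a further pair of the class is taken up, carry the gap over from B3LYP-D3(BJ)/def2-SVP to B3LYP-D3(BJ)/def2-TZVP unchanged and allow 0.8 kcal/mol, which covers eight cases of ten; a single barrier is another matter: its median move, 3.0 kcal/mol, is at least twice the gap's, 0.4 kcal/mol; none of these numbers says how accurate either level is.

Here the gap moves by 0.9 kcal/mol, which is beyond the allowance of 0.8 kcal/mol; and the order stands: the lower barrier is the trimethylsiloxy member's at B3LYP-D3(BJ)/def2-SVP and at B3LYP-D3(BJ)/def2-TZVP.

How often such an estimate holds was counted on some computed cases of the class; for further cases it may hold less often.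

Outside that comparison, on the same geometries, the more reliable ωB97M-V/def2-TZVP gives barriers of 36.6 kcal/mol for the trimethylsiloxy member and 42.2 kcal/mol for the propyl member.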